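As drawn, `CO[C:1](=[CH2:7])[CH2:8][O:6][S@@:4](C)=O>>CO[C:1]([CH2:7][S@:4](C)(=O)=[O:6])=[CH2:8]` has a methoxy group on C1, the carbon bonded to both C7 and C8, and a methyl group on S4. As drawn, from left to right, this step is a [2,3] rearrangement of an allyl sulfinate to an allyl sulfone. In the reactant, `CO[C:1](=[CH2:7])[CH2:8][O:6][S@@:4](C)=O`, C1 carries a double bond to the methylene carbon C7 and a single bond to the methylene carbon C8. C8 is bonded to O6, and O6 to S4, which also bears one doubly bonded oxygen. In the product, `CO[C:1]([CH2:7][S@:4](C)(=O)=[O:6])=[CH2:8]`, S4 bears two doubly bonded oxygens, one of them O6, and is attached to C7, a methylene carbon singly bonded to C1. C8 is a terminal methylene carbon, doubly bonded to C1. C7-S4 is the new bond, and C8-O6 is lost. C1-C8 rises to a double bond, C7-C1 drops to a single bond, and O6-S4 rises to a double bond. The geometries come from B3LYP-D3(BJ)/def2-SVP and stay the same at both levels; all energies are electronic energies in the gas phase; reaction energies are differences between the reactant and the product, each at its lowest located minimum. For this step the calculation gives a reaction energy of -10.8 kcal/mol at M06-2X/def2-TZVP and of -12.8 kcal/mol at ωB97M-V/def2-TZVP; the shift is -2.0 kcal/mol. Over 97 counted steps of this class, the median shift is -2.1 kcal/mol and eight of ten fall between -2.4 kcal/mol and -1.8 kcal/mol; this step, one of those counted, lies inside that span. On a further step of the class, the estimate of the reaction energy at ωB97M-V/def2-TZVP is the value at M06-2X/def2-TZVP less 2.1 kcal/mol, allowing 0.3 kcal/mol, as far as that span reaches from the median; that margin is on the change of level alone. Worked on this step, -10.8 kcal/mol less 2.1 kcal/mol makes -12.9 kcal/mol, against -12.8 kcal/mol at ωB97M-V/def2-TZVP; the difference, 0.1 kcal/mol, is inside the margin.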